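The 3-(trifluoromethyl)phenyl member: `C[C:3](=O)[O:8]/[CH:5]=[N:9]/c1cccc(C(F)(F)F)c1>>C[C:3](=O)[N:9](c1cccc(C(F)(F)F)c1)[CH:5]=[O:8]`. The isopropyl member: `CC(C)/[N:9]=[CH:5]/[O:8][C:3](C)=O>>CC(C)[N:9]([C:3](C)=O)[CH:5]=[O:8]`. As drawn, from left to right, either reaction is a Mumm rearrangement.

In both reactions the same core reacts: an acetyl group whose carbonyl carbon, C3, is bonded to O8; O8 is bonded to C5, a carbon bearing one hydrogen; and C5 is joined by a double bond to N9. The acetyl group passes from oxygen to nitrogen within this core. N9-C3 forms and O8-C3 breaks. C5-O8 rises to a double bond, and C5-N9 drops to a single bond. The methyl group and the carbonyl oxygen on C3 stay in place, as does the hydrogen on C5. The one group that is changed is the group on N9, an atom that takes up a new bond in the reaction. In the 3-(trifluoromethyl)phenyl member, N9 carries a benzene ring through one ring carbon, and a trifluoromethyl group stands on the ring meta to that carbon. In the isopropyl member, N9 carries the central carbon of an isopropyl group, a carbon with two methyl groups and one hydrogen. Each of these groups stays on N9 throughout. Each product has three carbons on N9: the acetyl carbon C3, the formyl carbon C5 with its double bond to O8, and the attached carbon of the varied group.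

All barriers here are electronic energies in the gas phase; each structure is the one optimised at B3LYP-D3(BJ)/def2-SVP, whatever the level of its energy; the two barriers have one kind of zero: the reactant at its lowest located minimum; which barrier is the lower is said only for gaps over 1.0 kcal/mol. The 3-(trifluoromethyl)phenyl member comes to a barrier of 22.4 kcal/mol at B3LYP-D3(BJ)/def2-SVP, the isopropyl member to one of 23.5 kcal/mol; the gap is 1.1 kcal/mol, and the lower barrier is the 3-(trifluoromethyl)phenyl member's. The barriers at B3LYP-D3(BJ)/def2-TZVP are 22.1 kcal/mol for the 3-(trifluoromethyl)phenyl member and 23.2 kcal/mol for the isopropyl member, a gap of 1.1 kcal/mol with the 3-(trifluoromethyl)phenyl member as the lower. Set against B3LYP-D3(BJ)/def2-SVP, B3LYP-D3(BJ)/def2-TZVP moves the 3-(trifluoromethyl)phenyl member's barrier by -0.3 kcal/mol and the isopropyl member's by -0.3 kcal/mol: taken as the isopropyl member's barrier less the 3-(trifluoromethyl)phenyl member's, the gap is +1.1 kcal/mol before the change and after, no move to the tenth. For the 136 pairs counted in this class, which 109 reactions make up, the median size of a barrier's move is 0.5 kcal/mol, that of a gap's move 0.2 kcal/mol; 0.4 kcal/mol or less holds for eight of ten gaps; the order that is called at B3LYP-D3(BJ)/def2-SVP, in 70 pairs, stands at B3LYP-D3(BJ)/def2-TZVP in 67, is turned round in none and is too close to call in 3; the count holds this pair too. If a further pair of this class is in question, the gap at B3LYP-D3(BJ)/def2-SVP stands for the gap at B3LYP-D3(BJ)/def2-TZVP, give or take 0.4 kcal/mol in eight cases of ten; against a gap's 0.2 kcal/mol, a barrier's own median move is 0.5 kcal/mol: twice as much or more; these numbers are on the change of level alone, not on how true either level is. Worked on this pair: a move of 0.0 kcal/mol, within the 0.4 kcal/mol that eight of ten keep; the 3-(trifluoromethyl)phenyl member has the lower barrier at B3LYP-D3(BJ)/def2-SVP and at B3LYP-D3(BJ)/def2-TZVP alike: the order holds.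

How often such an estimate holds was counted on some computed cases of the class; for further cases it may hold less often.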